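Put yourself in the forecaster's seat, with nothing but the two drawings. The forecaster thought at once of the three-membered ring, and it reasoned that opening such a ring while a carbonyl group appears should leave the product well beneath the reactant. The forecaster argued that a step of this kind should have a transition state that looks like the reactant. In the forecaster's view the carbon that changes partners would have moved only a small part of the distance from its oxygen toward its new carbon neighbour. The forecaster assumed that the methylene group next to the receiving carbon would help the new bond. It reasoned that the imine nitrogen would steady the migrating carbon while that carbon is only partly bonded. The forecaster judged that a ring of four reacting atoms should nonetheless cost something, so it expected a barrier of middling height.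

Now read the structures yourself. The reactant is `[H]/N=[CH:5]\[O:6][C@@:7]1(C)O[C:1]1=C` and the product is `[H]/N=[CH:5]\[C:1](=C)O[C:7](C)=[O:6]`. Which bonds change? C7 and C1 share the three-membered ring with an oxygen atom, and C7-C1 breaks. C5 is the imine carbon and hangs on O6, and C5-O6 breaks. A new bond, C1-C5, forms. C7-O6 rises to a double bond, which is the ester carbonyl of the product. How many atoms take part? Four: C1, C5, O6 and C7, and at the saddle point they make up a ring of four.

What does that saddle point look like? The calculation gives C7-C1 at 1.65 Å and C5-O6 at 1.87 Å and C1-C5 at 1.96 Å at the transition state. Lengths say only so much, and bond orders help; you need to know that charges are IAO charges and bond orders are Wiberg bond orders in the IAO basis, at B3LYP-D3(BJ)/def2-SVP on the data set's geometries. On the ring bond and the bond from the imine carbon to oxygen: the bond order of C7-C1 at the transition state, 0.58, is larger than that of C5-O6, 0.38. For the new bond the calculation gives a C1-C5 bond order of 0.40 at the transition state, and for the growing carbonyl a C7-O6 bond order of 1.33. How far has each bond come? On the two breaking bonds: C7-C1 stands at 40% of its change in bond order, and C5-O6 stands at 62% of its change in bond order. For the bond being made, C1-C5 stands at 38% of its change in bond order. Over the whole set, the three forming and breaking bonds have made 47% of their change in bond order on average. Where does the charge sit? The calculation puts 0.49 e on C7 and -0.48 e on O6.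

Now the energies, and a word on convention: what follows is electronic energy at B3LYP-D3/TZVP in the gas phase wherever nothing else is named, with each barrier counted from the reactant as the data set optimised it on its own. The energies are the RGD1 data set's own, at B3LYP-D3/TZVP; the set assigned the saddle point to this reaction with a trained classifier and reports no path followed from it at a DFT level; bond orders and charges are ours, at B3LYP-D3(BJ)/def2-SVP on the data set's geometries. The data set lists this step in the opposite direction: the side told here as the reactant is the one that it lists as the product, and the barrier told here is counted from the data set's own energies of the saddle point and of that side. How high is the climb? The calculation gives a barrier of 63.0 kcal/mol in electronic energy at B3LYP-D3/TZVP in the gas phase (above the reactant as the data set optimised it on its own). And the balance between the two sides? It comes out as a -38.1 kcal/mol reaction energy in electronic energy at B3LYP-D3/TZVP in the gas phase (between the molecules of the two sides, each as the data set optimised it on its own). For the way back the calculation gives a reverse barrier of 101.2 kcal/mol in electronic energy at B3LYP-D3/TZVP in the gas phase (above the product as the data set optimised it on its own).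

That leaves the verdicts, item by item. On the height: the blind forecast of 31.0 kcal/mol for the barrier in electronic energy at B3LYP-D3/TZVP in the gas phase (above the reactant as the data set optimised it on its own) was 32.0 kcal/mol too low. On the look of the saddle point: the blind forecast that the transition state would be early does not hold: the transition state is central. On the breaking bond at the imine carbon: the blind forecast of 1.70 Å for C5-O6 at the transition state was 0.17 Å too short. On the new carbon-carbon bond: the forecast of 2.20 Å for C1-C5 was 0.24 Å too long.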